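`CC1(C)C[C@@:3]2(C)[N:4]=[N:5][C@@H:2]1[N:6]=[N:9]2>>CC1(C)C[C:3](C)=[N:4][N:5]=[CH:2]1.[N:6]#[N:9]`

`C[C@]1(CO)C[C@@:3]2(C)[N:4]=[N:5][C@@H:2]1[N:6]=[N:9]2>>C[C@]1(CO)C[C:3](C)=[N:4][N:5]=[CH:2]1.[N:6]#[N:9]`

One class holds both reactions shown: taken from left to right as drawn, either one is a retro-Diels-Alder loss of dinitrogen from the bridged adduct of an azine and an alkene or allene.

Same in both: the bicyclic frame on the left and the two nitrogen atoms that end up as dinitrogen on the right. The left-hand side of the methyl member and of the hydroxymethyl member is one bridged molecule. Its bridgeheads, C2 and C3, are linked by three bridges: N5-N4, N9-N6 and a two-carbon bridge. The right-hand side is two molecules: dinitrogen and a six-membered ring with two adjacent nitrogen atoms. Two bonds are gone on the right, C3-N9 and C2-N6. C3-N4 rises to a double bond, and so does C2-N5. N5-N4 drops to a single bond. N9-N6 rises to a triple bond, in the dinitrogen. The changed group sits on the ring carbon of the two-carbon bridge that is bonded to C2. That carbon has two methyl groups in the methyl member; in the hydroxymethyl member, one of them is a hydroxymethyl group. So on the left the group is next to an atom whose bonds change, one carbon from C2, and a methylene separates its carbon from C3. On the right it has the same place in the six-membered ring, next to C2.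

Lower means further towards the negative; at 1.0 kcal/mol or less apart, two reaction energies are too close to call; both reaction energies are defined alike: the difference between the separate, relaxed molecules of the two sides, with the left-hand side subtracted; the four reaction energies are computed at B3LYP-D3(BJ)/def2-SVP for the gas phase; reactants and products keep the structures optimised at B3LYP-D3(BJ)/def2-SVP, where their harmonic frequencies are computed as well; free energy is meant at 298.15 K, with each molecule as an ideal gas at 1 atm; where one molecule becomes two, vibration is traded for the free motion of a further molecule, and the entropy so gained puts the reaction energy in free energy below the electronic one.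

For the reaction energy in electronic energy the calculation returns -32.5 kcal/mol for the methyl member and -30.3 kcal/mol for the hydroxymethyl member; the two differ by 2.2 kcal/mol, with the methyl member the lower.

The reaction energies in free energy are -47.8 kcal/mol (the methyl member) and -46.1 kcal/mol (the hydroxymethyl member): the methyl member is lower in reaction energy by 1.7 kcal/mol.

Subtracting the methyl member's reaction energy from the hydroxymethyl member's gives the energy of a formal exchange: the hydroxymethyl member's reaction forwards, the methyl member's backwards.

The methyl member's reaction energy shifts by -15.3 kcal/mol between electronic energy and free energy; the hydroxymethyl member's shifts by -15.8 kcal/mol; the difference between the two changes by 0.5 kcal/mol, from +2.2 kcal/mol to +1.7 kcal/mol.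

Within the class (416 counted pairs from 385 reactions), 0.2 kcal/mol is the median size of a difference's change, 15.3 kcal/mol that of a reaction energy's shift; in eight pairs out of ten the change is 0.4 kcal/mol or less; for the 191 pairs that can be ranked in electronic energy, the ranking in free energy is the same in 174, reversed in none and too close to call in 17; the pairs counted for the class include this pair.

If a pair is a new one of this class, take the difference as it stands in electronic energy and use that value in free energy: eight pairs out of ten stay within 0.4 kcal/mol; the lower member stays the lower in 174 of 191 pairs that can be ranked; one reaction energy alone shifts by 15.3 kcal/mol in the median, at least double the 0.2 kcal/mol of a difference; whether the harmonic treatment is right in itself, these counts do not say.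

The rule, applied to this pair, misses by 0.5 kcal/mol, outside the 0.4 kcal/mol allowed; the methyl member stays the lower member, in electronic energy and in free energy.

How often such an estimate holds was counted on some computed cases of the class; for further cases it may hold less often.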